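How high is the barrier when a cobalt hydride hands its hydrogen to the alkene it holds? The drawing sets out the step.

`[CoH:5]<-1(<-[C-]#[O+])(<-[P:3](C)(c2ccccc2)C)(<-[C-]#[O+])<-[CH:4](CC/C(=N/N=C2\SCC(N2Cc2ccc(cc2)[N+](=O)[O-])=O)C)=[CH2:1]1>>[Co:5](<-[C-]#[O+])(<-[C-]#[O+])(<-[P:3](C)(c1ccccc1)C)[C@H:4](CC/C(C)=N/N=C1/N(C(CS1)=O)Cc1ccc([N+]([O-])=O)cc1)[CH3:1]`

An arrow in the drawing shows a ligand atom that lends electrons to the metal, and arrows from neighbouring carbons stand together for one side-on hold. The step is a hydride shift from cobalt to the end carbon of a bound alkene. At the start Co5 carries dimethylphenylphosphine and two carbon monoxide ligands. Co5 also holds H5 and the alkene C1-C4, whose end carbon C1 carries no substituent. C4 carries a chain that ends in a five-membered thiazolidinone ring with a nitrobenzyl group on its nitrogen. In the final form C4 is bonded to Co5 and C1 has become a methyl group. Behind coordinates and energies stands a neural network potential named OrbMol v2; OrbMol v2 approximates ωB97M-V/def2-TZVPD, and a small network taught at this level on similar steps corrected geometries and energies alike. C1-H5 forms, and Co5-H5 and Co5-C1 pass into an agostic contact.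

The forecaster saw the structures, the type of step, the method and a remark on the start, but no number. The forecaster took the start for an electron-saturated hydride and judged that the first cost lay in turning the alkene into line with Co5-H5, at the price of some back-donation from the metal. It reasoned that the carbonyls kept the metal fairly electron-poor and that the phosphine added electron density, yet the phosphine's place opposite H5 still labilised that bond; with a small, mobile hydride, it expected an easy migration. It judged that putting C4 on the metal brought the chain toward the phosphine and carbonyls, adding modest strain to the saddle point and the alkyl, while the remote ring and nitrobenzyl group barely mattered. It expected one barrier to cover the turn and the hydrogen shift together. It reasoned that the product, an electron-deficient alkyl stabilised by an agostic contact from the new methyl group, gained two sigma bonds but lost the alkene's hold and the saturation of the metal, which left the step only mildly downhill. It pictured the saddle point as nearly agostic, with the cobalt-hydrogen bond stretched only slightly and the carbon-hydrogen contact already well advanced.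

Values are gas-phase electronic energy, counted from the starting minimum. The step climbs to a saddle point 8.3 kcal/mol above the start. The barrier rests on a single initial conformer. The guess for the barrier, 11.0 kcal/mol, proved 2.7 kcal/mol too high. Counted from the start, the final form is 2.8 kcal/mol higher, and the profile holds a return barrier of 5.5 kcal/mol. The guess for the end minus the start, -4.0 kcal/mol, came out 6.8 kcal/mol too low. The electronic energies hold no zero-point energy, and a hydrogen moves in this step.

At the saddle point C1-H5 is 1.63 Å, in the second minimum 1.16 Å. For C1-H5 in the transition state the guess stood at 1.60 Å, 0.03 Å too short. At the saddle point Co5-H5 measures 1.49 Å; it is 1.46 Å in the first minimum and 1.74 Å in the second minimum. The guess for Co5-H5 at the saddle point, 1.52 Å, turned out 0.03 Å too long. Co5-C1 passes from 2.05 Å in the first minimum to 2.10 Å at the saddle and to 2.20 Å in the second minimum. C4-C1 passes from 1.40 Å through 1.41 Å at the transition state to 1.50 Å, and Co5-C4 is 2.06 Å at the saddle and 1.96 Å in the second minimum. The angle C4-Co5-H5 is 87° in the transition structure, and the angle Co5-H5-C1 is 84° in the transition state. The alkene starts turned across the bond from Co5 to H5 and has not fully lined up at the transition state. At the start P3 stands opposite H5 on Co5, and at the end it stands beside H5. At the end H5 and C1 are held by Co5 in an agostic contact that is not drawn.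

One arrangement of the ligands was computed, and no other reactive group of the molecule was tried. This is one step of the cycle, from a complex taken as formed. The complex was taken as a singlet at all three points. The calculation did not choose which carbon ends on cobalt; the drawing set it.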